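`O=[CH:9]/[C:3](O)=[CH:5]/O`

Bonds to be made and broken involve C5, C9 and H9, the hydrogen that starts on C9, in `O=[CH:9]/[C:3](O)=[CH:5]/O>>O=[C:9]=[C:3](O)[CH2:5]O`. Sorted by what happens to the bonds, this step stands with steps that start from one molecule, from a public data set, recomputed alike, in which likewise a carbon-hydrogen bond forms, a carbon-hydrogen bond breaks, a carbon-carbon single bond becomes a double bond and a carbon-carbon double bond becomes a single bond. Membership goes by the changing bonds and by which of them share an atom, not by what else the molecule bears; the largest member has 8 non-hydrogen atoms. The reactant is an open chain of three carbons, an aldehyde whose carbonyl carbon C9 bears H9 and a doubly bonded oxygen. C9 is joined by a single bond to C3, and C3 carries a hydroxyl group and a double bond to C5. C5, at the other end of the chain, carries a second hydroxyl group and one hydrogen. C5-H9 forms and C9-H9 breaks: H9 passes from the carbonyl carbon to the other end of the chain, across C3. C3-C9 rises to a double bond and C3-C5 drops to a single bond, in the same step. At the saddle point the reacting atoms C5, C3, C9 and H9 form a ring of four atoms. The product is a ketene: the new double bond C3-C9 joins a carbon bearing a hydroxyl group to C9, which now carries its oxygen by a double bond and no hydrogen, and C5 is a methylene carbon bearing a hydroxyl group, with the former H9 as its second hydrogen. Electronic energies in the gas phase, barriers from the minimum at the reactant end of the path; both levels on geometries from B3LYP-D3(BJ)/def2-SVP. From B3LYP/def2-SVP to B3LYP-D3(BJ)/def2-SVP this step's barrier goes from 67.6 kcal/mol to 67.7 kcal/mol: by +0.1 kcal/mol. Over 194 steps of the class, computed alike, that change has a median of -0.1 kcal/mol; its middle eight tenths run from -0.6 kcal/mol to +0.3 kcal/mol: this step lies inside that span. The class's median move is small, -0.1 kcal/mol, so it is the allowance that counts; for a next step computed alike expect the barrier at B3LYP-D3(BJ)/def2-SVP within 0.5 kcal/mol of its barrier at B3LYP/def2-SVP plus the class's median: the sum lay that near in eight of ten or more of the steps counted. Taken as it is, this step's barrier at B3LYP/def2-SVP misses the one at B3LYP-D3(BJ)/def2-SVP by 0.1 kcal/mol; with the median added it reads 67.5 kcal/mol and misses by 0.2 kcal/mol: within the allowance; here the barrier at B3LYP/def2-SVP taken as it is lies nearer than the sum. This step is one of the 194 steps counted.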